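Start with what sits where. The ring of `C[C@@H:7]1[CH:9]=[C:1](Cl)[CH2:2][C:8](=O)[O:4]1` has six atoms, one of them an oxygen. The methyl group sits on C7, the chlorine on C1. C7 is also bonded to the ring oxygen O4 and to C9, and C9 has one hydrogen and a double bond to C1. C2 is a methylene between C1 and the carbonyl carbon C8. C8 is bonded to O4, and that completes the ring.

Now the bonds. C2-C8 and C7-O4 break. C8, O4 and the carbonyl oxygen leave as carbon dioxide. C7, C9, C1 and C2 stay behind as the diene chain, with the methyl on C7 and the chlorine on C1. C1-C9 drops to a single bond. C1-C2 rises to a double bond, C7-C9 rises to a double bond, and O4-C8 rises to a double bond. The whole step on the E-alkene side, with labels: `C[C@@H:7]1[CH:9]=[C:1](Cl)[CH2:2][C:8](=O)[O:4]1>>C/[CH:7]=[CH:9]/[C:1](Cl)=[CH2:2].O=[C:8]=[O:4]`.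

Both paths have this one list of changing bonds. The fork lies in the C7-C9 double bond, E in `[CH2:2]=[C:1](Cl)/[CH:9]=[CH:7]/C` and Z in `[CH2:2]=[C:1](Cl)/[CH:9]=[CH:7]\C`. The Z-alkene path starts from `C[C@H:7]1[CH:9]=[C:1](Cl)[CH2:2][C:8](=O)[O:4]1`, drawn with the other configuration at C7. The two drawn reactants are simply mirror images, and either enantiomer can take either path.

The forecaster pictured both paths as one cycloreversion that would differ only in the place of the methyl group on C7. The forecaster reasoned that on the Z-alkene path the methyl would be pushed toward C1 and the hydrogens on C2. It mistakenly thought that the methyl would also press on the chlorine on C1 and the hydrogen on C9, though both point outward from the ring, away from an inward methyl. It reasoned that this inward contact would cost energy throughout the bond-breaking motion. The forecaster reasoned that on the E-alkene path the methyl would stay clear of the chlorine and of C2. The forecaster expected that the E-alkene path would have the lower barrier. It judged that the gap would be the margin typical of an inward against an outward substituent in such a transition state.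

Unless something else is named, an energy here is an electronic energy at ωB97M-V/def2-TZVP on geometries from B3LYP-D3(BJ)/def2-SVP in the gas phase, and a barrier is counted from the reactant at its lowest located minimum. On the order of the two barriers, the blind forecast that the E-alkene path would have the lower barrier holds: the barrier in electronic energy above the reactant at its lowest located minimum at ωB97M-V/def2-TZVP//B3LYP-D3(BJ)/def2-SVP in the gas phase on the Z-alkene path, 48.5 kcal/mol, is higher than that on the E-alkene path, 40.4 kcal/mol. The blind forecast of 3.0 kcal/mol for the gap by which the E-alkene path would lie below the other, both barriers taken in electronic energy above the reactant at its lowest located minimum at ωB97M-V/def2-TZVP//B3LYP-D3(BJ)/def2-SVP in the gas phase, came out 5.1 kcal/mol too small.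

Now to the saddle points themselves. Charges are IAO charges and bond orders are Wiberg bond orders in the IAO basis, at B3LYP-D3(BJ)/def2-SVP. Take the E-alkene path first: its saddle point shows 1.74 Å for C2-C8 and 2.22 Å for C7-O4 at the E-alkene transition state. At the E-alkene transition state, C2-C8 is less advanced than C7-O4. The Z-alkene saddle point shows 1.76 Å for C2-C8 and 2.25 Å for C7-O4 at the Z-alkene transition state. For these two bonds on the Z-alkene path, at the Z-alkene transition state, C2-C8 is less advanced than C7-O4. Placed along the reaction coordinate, the transition state is central in both paths.

Time to set the two paths side by side. The E-alkene path is favoured over the Z-alkene path, of the paths computed. As a gap between the two, the barrier in electronic energy above the reactant at its lowest located minimum at ωB97M-V/def2-TZVP//B3LYP-D3(BJ)/def2-SVP in the gas phase of the Z-alkene path lies 8.1 kcal/mol above that of the E-alkene path.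

Which quantities set the saddle points apart? Among those compared, the two paths are about the same in the C2-C8 distance, the charge on C2, the charge on C7, the charge on O4 and the charge on C8, all at the transition state. One distance remains to read side by side: the E-alkene saddle point has C7-O4 at 2.22 Å at the E-alkene transition state, and the other has C7-O4 at 2.25 Å at the Z-alkene transition state.

Past the saddle points, with diene and carbon dioxide apart, the reaction energy in electronic energy between the separate, relaxed molecules of the two sides at ωB97M-V/def2-TZVP//B3LYP-D3(BJ)/def2-SVP in the gas phase on the E-alkene path, 2.0 kcal/mol, is lower than that on the Z-alkene path, 6.8 kcal/mol. For a second reading of the two barriers, the barrier in electronic energy above the reactant at its lowest located minimum at B3LYP-D3(BJ)/def2-SVP in the gas phase on the E-alkene path, 34.6 kcal/mol, is lower than that on the Z-alkene path, 41.9 kcal/mol.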